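How far along its path does the saddle point of the step `COC(OC)[C:2]1=[C:4](c2ccccc2)[O:3][C:1](=[O:10])[C:8]1=[O:5]>>COC(OC)[C:2]([C:4](c1ccccc1)=[O:3])=[C:8]=[O:5].[C-:1]#[O+:10]` lie, and where does that place this step among the others of its class?

A dimethoxymethyl group sits on C2 and a phenyl group sits on C4, and C2 and C4 are joined by the one carbon-carbon double bond of the reactant's ring. The carbon of the dimethoxymethyl group is bonded directly to C2 and carries two methoxy groups and one hydrogen. The phenyl ring is attached directly at C4. C4 also carries the ring oxygen O3, and O3 is bonded to C1. C1 is a carbonyl carbon with O10 as its oxygen. C1 is bonded to C8, a second carbonyl carbon with O5 as its oxygen, and C8 closes the ring through its bond to C2. The ring of the reactant has five atoms: C2, C4, O3, C1 and C8.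

The step drawn here, read from left to right, is a loss of carbon monoxide from a furan-2,3-dione to an alpha-oxoketene.

The reaction as drawn splits one molecule into two. Two bonds break, O3-C1 and C1-C8, and these are the two ring bonds at C1. On the left of the arrow C1 is bonded to three atoms, O3, C8 and O10; on the right O10 is its one partner, and the pair leaves as carbon monoxide, `[C-:1]#[O+:10]`. C1-O10 rises to a triple bond. The four remaining ring atoms open into the chain of `COC(OC)[C:2](=[C:8]=[O:5])[C:4](=[O:3])c1ccccc1`. O3-C4 rises to a double bond, which gives a ketone carbonyl carrying the phenyl group. C2-C4 drops to a single bond. C8-C2 rises to a double bond, and C8 then stands between C2 and O5 as the central carbon of the ketene unit. O5 is doubly bonded to C8 on both sides of the arrow as drawn. In the product C2 bears the dimethoxymethyl group, the benzoyl carbon C4 and the doubly bonded C8.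

Counted from the minimum at the reactant end of the path, the energies are electronic, at B3LYP-D3(BJ)/def2-SVP in the gas phase; how far a bond has come is measured by the share made of its change in Wiberg bond order from end to end of the path. 31.8 kcal/mol up to the saddle point, +19.2 kcal/mol from end to end of the path. At the saddle point O3-C1 measures 2.08 Å (bond order 0.24) and C1-C8 measures 2.13 Å (bond order 0.32). The 158 steps of its class, computed alike, have a median of 69% for how far the two breaking bonds have come at the saddle point, and eight of ten lie between 65% and 74%; here it is 70% on the mean: this step lies inside that span. Halved at the median of their reaction energies, +18.8 kcal/mol, these steps show a median of 67% at the saddle points of the less uphill half and of 72% in the other half: in this class the bonds have come less far at the saddle points of the less uphill steps; this step is of the more uphill half. From class to class: of the 87 classes computed alike, the third whose median reaction energies are the most downhill (-107.9 kcal/mol to -31.5 kcal/mol) has its classes' saddle points at a median of 27%, the middle third 39%, the third at the uphill end (-9.5 kcal/mol to +39.7 kcal/mol) 51%; this step's class, at +18.8 kcal/mol, is of the last third; for related steps textbooks know this direction, the more downhill the earlier the saddle point, as the Hammond postulate. Of every 100 steps of this step's class 78 have the bond in O3-C1's place further along at the saddle point, 0 the one in C1-C8's place, and in 22 the two are level or no call can be made; for this step no call can be made. Within 5 points of the median of this step's class: there lie eight of ten or more of its steps, and so much a next step of the class has to allow for; less far the less uphill that next step is.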